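Look at what sits on the reacting atoms in `[CH2:3]=[N+:4]=[N-:2].CC(C)C[CH:9]=[C:5](C)C>>CC(C)C[C@@H:9]1[CH2:3][N:4]=[N:2][C:5]1(C)C`. C9 carries one hydrogen and an isobutyl chain, while C5 carries two methyl groups. On the other partner, C3 is a bare methylene end with two hydrogens, N4 in the middle bears the positive formal charge, and N2 at the far end bears the negative one.

The step drawn here, read from left to right, is a 1,3-dipolar cycloaddition of a diazo compound to an alkene.

Which bonds have to form? C3-C9 is one new bond and N2-C5 is the other. C9-C5 drops to a single bond, and so does C3-N4. The product is a ring of five atoms.

What would you look for before any calculation? The forecaster reasoned that the three alkyl groups made this alkene electron-rich and that this dipole worked best with electron-poor partners. It expected that mismatch to raise the barrier. It also expected the two methyl groups on C5 and the chain on C9 to make the approach costly. For the overall energy, the forecaster reasoned that the dipole was a high-energy species, so the addition should release energy. It thought the new ring would give part of that gain back.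

Now, how high is the climb? Here the level is ωB97M-V/def2-TZVP//B3LYP-D3(BJ)/def2-SVP in the gas phase, energies are told in electronic energy and a barrier is measured from the separated molecules, save where something else is named. Your first number is a 19.9 kcal/mol barrier at ωB97M-V/def2-TZVP//B3LYP-D3(BJ)/def2-SVP in the gas phase, in electronic energy, above the separated molecules. The blind forecast of 23.0 kcal/mol for the barrier in electronic energy above the separated molecules at ωB97M-V/def2-TZVP//B3LYP-D3(BJ)/def2-SVP in the gas phase was 3.1 kcal/mol too high.

Where does that count begin? The two partners also form a complex at the reactant end of the path, and that minimum is a starting point of its own. From it, the climb comes out as a 23.3 kcal/mol barrier at ωB97M-V/def2-TZVP//B3LYP-D3(BJ)/def2-SVP in the gas phase, in electronic energy, above the complex of the two partners. How far apart do the two zeros lie at the level of the geometries? Counted from the complex of the two partners the barrier in electronic energy at B3LYP-D3(BJ)/def2-SVP in the gas phase is 4.9 kcal/mol higher than counted from the separated molecules. Keep basis-set superposition in mind: with a double-zeta basis, partners that sit close use each other's basis functions, so the complex and the saddle point both come out a few kcal/mol too low relative to the separated molecules.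

Next, keep the structures and change the method. What do you see? Level after level on the same structures (the saddle point and the minima on both sides, from B3LYP-D3(BJ)/def2-SVP), the barrier in electronic energy above the separated molecules in the gas phase reads 16.4 kcal/mol at B3LYP-D3(BJ)/def2-SVP, 15.0 kcal/mol at B3LYP-D3(BJ)/6-31G(d), 18.8 kcal/mol at B3LYP-D3(BJ)/def2-TZVP, 16.0 kcal/mol at PBE0-D3(BJ)/def2-SVP and 19.9 kcal/mol at ωB97M-V/def2-TZVP. Now set each alternative against the level of the geometries. Start with the smallest basis of the series: in electronic energy in the gas phase, the change from B3LYP-D3(BJ)/def2-SVP to B3LYP-D3(BJ)/6-31G(d)//B3LYP-D3(BJ)/def2-SVP lowers the barrier, counted from the separated molecules, by 1.4 kcal/mol. Then take the triple-zeta basis: in electronic energy in the gas phase, the change from B3LYP-D3(BJ)/def2-SVP to B3LYP-D3(BJ)/def2-TZVP//B3LYP-D3(BJ)/def2-SVP raises the barrier, counted from the separated molecules, by 2.4 kcal/mol. The other functional comes next: in electronic energy in the gas phase, the change from B3LYP-D3(BJ)/def2-SVP to PBE0-D3(BJ)/def2-SVP//B3LYP-D3(BJ)/def2-SVP moves the barrier, counted from the separated molecules, by 0.4 kcal/mol: the two values count as about the same.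

And where does the step lead? The path ends with a -26.9 kcal/mol reaction energy at B3LYP-D3(BJ)/def2-SVP in the gas phase, in electronic energy, between the minima at the two ends of the path. The calculation has a -35.0 kcal/mol reaction energy at ωB97M-V/def2-TZVP//B3LYP-D3(BJ)/def2-SVP in the gas phase, in electronic energy, between the minima at the two ends of the path. The step also shows a -39.2 kcal/mol reaction energy at ωB97M-V/def2-TZVP//B3LYP-D3(BJ)/def2-SVP in the gas phase, in electronic energy, between the separate, relaxed molecules of the two sides. The blind forecast of -35.0 kcal/mol for the reaction energy in electronic energy between the separate, relaxed molecules of the two sides at ωB97M-V/def2-TZVP//B3LYP-D3(BJ)/def2-SVP in the gas phase was 4.2 kcal/mol too high.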